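Start at the reactant end of the path, before any bond has started to change, with the step as drawn: `CN(C)C(=O)[C:3](/[CH:7]=[CH:4]\[CH:6]=[CH2:8])=[O:9]>>CN(C)C(=O)[C:3]1=[CH:7][CH:4]=[CH:6][CH2:8][O:9]1`. The step drawn here, read from left to right, is a 6 pi electrocyclic ring closure.

I read a scheme like this by walking along the atoms. The left side is a single open-chain molecule, `[CH2:8]=[CH:6]/[CH:4]=[CH:7]\[C:3](=[O:9])C(=O)N(C)C`, with no ring in it. Begin at the amide end. A dimethylamide group, its nitrogen carrying two methyl groups, has its carbonyl carbon bonded straight to C3. C3 is a carbonyl carbon as well, double-bonded to O9, so the two carbonyl groups sit side by side. From C3 the chain runs on to C7, which is double-bonded to C4. C4 is joined by a single bond to C6, and C6 is double-bonded to C8, a methylene end. C7, C4 and C6 each carry one hydrogen, and C8 carries two. The double bond between C7 and C4 is drawn with C3 and C6 on the same side of it. Counting along the chain, O9, C3, C7, C4, C6 and C8 make a run of six atoms, with O9 at one end and C8 at the other.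

The right side is `CN(C)C(=O)[C:3]1=[CH:7][CH:4]=[CH:6][CH2:8][O:9]1`, a six-membered ring built from those same six atoms: five carbons and one oxygen. Now do the bookkeeping between the two drawings. One bond forms: C8-O9 closes the ring, joining the methylene end to the oxygen. Nothing breaks outright. The other changes are changes of order along the chain. C6-C4 rises to a double bond, and C7-C3 rises to a double bond. C8-C6 drops to a single bond, C4-C7 drops to a single bond, and C3-O9 drops to a single bond.

In the product, O9 is a ring oxygen between C3 and C8. C8 is now a ring methylene, still with its two hydrogens, bonded to O9 and C6. Reactant and product are isomers, and neither carries a formal charge. The dimethylamide group is the one substituent other than hydrogen on the reacting atoms. It sits on C3, right next to O9, and it comes through the step as drawn with its own bonds unchanged.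

Counted from the minimum at the reactant end of the path, the energies are electronic, at B3LYP-D3(BJ)/def2-SVP in the gas phase; how far a bond has come is measured by the share made of its change in Wiberg bond order from end to end of the path. The barrier comes to 15.2 kcal/mol, the reaction energy to -4.2 kcal/mol. At the saddle point C8-O9 measures 1.96 Å (bond order 0.40). There the forming bond has come 40% of its way; in its class, 174 steps computed alike, the median is 40% and eight of ten lie between 37% and 41%: this step lies at that median. Halved at the median of their reaction energies, -22.7 kcal/mol, these steps show a median of 41% at the saddle points of the more downhill half and of 39% in the other half: 2 points apart, the more downhill half the further along, but step by step the tie is weak (a correlation of -0.45 between reaction energy and progress; short of -0.50): in this class the two halves do not part clearly; this step is of the less downhill half. Three classes computed alike, in the order of their median reaction energies, each with that median and with the median of how far the bonds have come at its saddle points: a 1,3-dipolar cycloaddition of an azomethine ylide to an alkyne, 123 steps: -67.2 kcal/mol, 21%; this step's class, 174 steps: -22.7 kcal/mol, 40%; an azide-tetrazole ring closure, 382 steps: +0.9 kcal/mol, 36%. Within 3 points of the median of this step's class: there lie eight of ten or more of its steps, and so much a next step of the class has to allow for. At the more reliable ωB97M-V/def2-TZVP the median reaction energy for the azide-tetrazole ring closure would be about -5 kcal/mol in place of +0.9 kcal/mol, so over half of the steps counted for it are downhill, not uphill.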